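Here are the bonds that have to be made and broken in `CCC[CH2:5][OH:4].C1COC([CH:9]=[O:7])O1>>CCC[CH:5]=[O:4].C1COC([CH2:9][OH:7])O1`: H5-C9 and H4-O7 form, H5-C5 and O4-H4 break. What do you see on the left? H4 is bonded to O4 of the alcohol `CCC[CH2:5][OH:4]`, and H5 to C5, the carbon that carries O4. On the right, the former H5 is bonded to C9 and the former H4 to O7 in `[OH:7][CH2:9]C1OCCO1`, whose five-membered ring takes no part in the drawn change. And the two bonds between heavy atoms? C5-O4 rises to a double bond in `CCCC=O`, and C9-O7, the carbonyl group of `O=CC1OCCO1`, drops to a single bond. As drawn, from left to right, this step is an uncatalysed transfer of two hydrogens from an alcohol to a carbonyl group.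

Where do the structures along the path come from? The saddle point and the minima on both sides were optimised at B3LYP-D3(BJ)/def2-SVP, and every other level you meet in this case is a single point on those geometries. Two questions stay open. How high is the barrier for this step, and how far does that number differ from level to level? The level is B3LYP-D3(BJ)/def2-SVP in the gas phase, the energies are given in electronic energy and a barrier is counted from the separated molecules, unless something else is named.

Now leave the geometries as they are, change the level, and take the shifts before any barrier. You begin with the two levels that share a basis set: going from B3LYP-D3(BJ)/def2-SVP to B3LYP/6-31G(d)//B3LYP-D3(BJ)/def2-SVP, in electronic energy in the gas phase, raises the barrier, counted from the separated molecules, by 10.5 kcal/mol. Its partner in that basis set comes next, and going from B3LYP-D3(BJ)/def2-SVP to B3LYP-D3(BJ)/6-31G(d)//B3LYP-D3(BJ)/def2-SVP, in electronic energy in the gas phase, raises the barrier, counted from the separated molecules, by 3.7 kcal/mol. Three levels remain, each with a functional of its own. Take them one at a time, and going from B3LYP-D3(BJ)/def2-SVP to M06-2X/6-311+G(d,p)//B3LYP-D3(BJ)/def2-SVP, in electronic energy in the gas phase, raises the barrier, counted from the separated molecules, by 8.5 kcal/mol. Then, going from B3LYP-D3(BJ)/def2-SVP to PBE0-D3(BJ)/def2-TZVP//B3LYP-D3(BJ)/def2-SVP, in electronic energy in the gas phase, raises the barrier, counted from the separated molecules, by 2.7 kcal/mol. For the last of the three, going from B3LYP-D3(BJ)/def2-SVP to ωB97M-V/def2-TZVP//B3LYP-D3(BJ)/def2-SVP, in electronic energy in the gas phase, raises the barrier, counted from the separated molecules, by 9.6 kcal/mol.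

Those are the shifts. What are the barriers themselves? Taking the levels in the same order, with the saddle point and the minima on both sides kept as optimised at B3LYP-D3(BJ)/def2-SVP, the barrier in electronic energy above the separated molecules in the gas phase comes to 13.8 kcal/mol at B3LYP-D3(BJ)/def2-SVP, 24.3 kcal/mol at B3LYP/6-31G(d), 17.5 kcal/mol at B3LYP-D3(BJ)/6-31G(d), 22.3 kcal/mol at M06-2X/6-311+G(d,p), 16.5 kcal/mol at PBE0-D3(BJ)/def2-TZVP and 23.4 kcal/mol at ωB97M-V/def2-TZVP.

Now set the relaxed molecules on the right against those on the left. How does the energy of the two sides stand, level by level? The calculation arrives at a -8.1 kcal/mol reaction energy between the separate, relaxed molecules of the two sides, in electronic energy at B3LYP-D3(BJ)/def2-SVP in the gas phase. For the two levels that share a basis set, you find a -8.0 kcal/mol reaction energy between the separate, relaxed molecules of the two sides, in electronic energy at B3LYP/6-31G(d)//B3LYP-D3(BJ)/def2-SVP in the gas phase and a -7.7 kcal/mol reaction energy between the separate, relaxed molecules of the two sides, in electronic energy at B3LYP-D3(BJ)/6-31G(d)//B3LYP-D3(BJ)/def2-SVP in the gas phase. The three remaining levels give a -8.2 kcal/mol reaction energy between the separate, relaxed molecules of the two sides, in electronic energy at M06-2X/6-311+G(d,p)//B3LYP-D3(BJ)/def2-SVP in the gas phase, a -8.0 kcal/mol reaction energy between the separate, relaxed molecules of the two sides, in electronic energy at PBE0-D3(BJ)/def2-TZVP//B3LYP-D3(BJ)/def2-SVP in the gas phase and a -7.8 kcal/mol reaction energy between the separate, relaxed molecules of the two sides, in electronic energy at ωB97M-V/def2-TZVP//B3LYP-D3(BJ)/def2-SVP in the gas phase.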